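Let us put the reaction on the board as drawn: `C1CC12[CH:5]=[CH:6][CH:4]=[CH:7]2.Clc1ccccc1[CH:3]=[O:2]>>Clc1ccccc1[C@@H:3]1[C@@H:5]2C3(CC3)[C@@H:7]([CH:4]=[CH:6]2)[O:2]1`. We have two molecules, and we begin with what sits on or next to the atoms that react. The first is the diene `C1CC12[CH:5]=[CH:6][CH:4]=[CH:7]2`, a five-membered ring whose two double bonds are C5-C6 and C4-C7. C5 and C7 are the outer ends of the diene. Each carries one hydrogen, and both are bonded to the same spiro carbon, which also belongs to a cyclopropane. The second molecule is the aldehyde `Clc1ccccc1[CH:3]=[O:2]`, with C3 as the carbonyl carbon and O2 as its oxygen. C3 carries one hydrogen and an aryl ring, and that ring has a chlorine on the carbon next to the one bonded to C3.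

Which bonds have to change? Two bonds form: C5-C3 and C7-O2. C3-O2 drops to a single bond. C5-C6 drops to a single bond, C4-C7 drops to a single bond, and C6-C4 rises to a double bond. At the transition state, the reacting atoms C3, O2, C7, C4, C6 and C5 make a ring of six atoms. In the product, C5 and C7 are bridgeheads joined by three bridges: the spiro carbon, the pair C6 and C4, and the pair C3 and O2.

Now the fork. Both paths make the same two bonds, so the bonds do not tell them apart, and we call the paths by their names. The exo path leads to `Clc1ccccc1[C@H:3]1[O:2][C@@H:7]2[CH:4]=[CH:6][C@H:5]1C21CC1` and the endo path leads to `Clc1ccccc1[C@@H:3]1[O:2][C@@H:7]2[CH:4]=[CH:6][C@H:5]1C21CC1`. These two products differ in the configuration at C3, the carbon that bears the aryl ring.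

What would we expect from the structures alone? The forecaster pictured the aryl ring lying under the diene on the endo path. It reasoned that this contact with the diene carbons would bring attractive dispersion. The forecaster thought that on the exo path the chloroaryl group would come near the cyclopropane and would suffer a penalty there. It argued that the chlorine would enlarge the group and sharpen the contrast. The forecaster expected that the endo path would have the lower barrier. It also guessed a figure for the gap between the two barriers.

Here the level is ωB97M-V/def2-TZVP//B3LYP-D3(BJ)/def2-SVP in the gas phase, energies are told in electronic energy and a barrier is measured from the separated molecules, save where something else is named. The blind forecast that the endo path would have the lower barrier holds: the barrier in electronic energy above the separated molecules at ωB97M-V/def2-TZVP//B3LYP-D3(BJ)/def2-SVP in the gas phase on the endo path, 19.1 kcal/mol, is lower than that on the exo path, 20.9 kcal/mol. On the size of the margin, the blind forecast of 1.5 kcal/mol for the gap by which the endo path would lie below the other, both barriers taken in electronic energy above the separated molecules at ωB97M-V/def2-TZVP//B3LYP-D3(BJ)/def2-SVP in the gas phase, came out 0.3 kcal/mol too small, which counts as a hit.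

Next we turn to the two saddle points themselves. Charges are IAO charges and bond orders are Wiberg bond orders in the IAO basis, at B3LYP-D3(BJ)/def2-SVP. Where on its path does each one stand? The transition state is central in both paths. And how do the two compare in the progress of the new bonds and in the charges on the four atoms that carry them? Setting the two optimised structures side by side, the two paths are about the same in the share of its change in bond order that C5-C3 has made, the share of its change in bond order that C7-O2 has made, the charge on C5, the charge on C7, the charge on C3 and the charge on O2, all at the transition state.

Now we write the two paths next to each other on the energy axis. The endo path is favoured over the exo path, of the paths computed, and the barrier in electronic energy above the separated molecules at ωB97M-V/def2-TZVP//B3LYP-D3(BJ)/def2-SVP in the gas phase of the exo path lies 1.8 kcal/mol above that of the endo path. At the other end of each path stand the two products. The reaction energy in electronic energy between the separate, relaxed molecules of the two sides at ωB97M-V/def2-TZVP//B3LYP-D3(BJ)/def2-SVP in the gas phase on the endo path, -8.6 kcal/mol, and that on the exo path, -8.5 kcal/mol, are about the same. One more pair of numbers goes on the board, from the method that supplied the geometries. The barrier in electronic energy above the separated molecules at B3LYP-D3(BJ)/def2-SVP in the gas phase on the endo path, 16.5 kcal/mol, is lower than that on the exo path, 18.1 kcal/mol.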